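`CC(=O)/[CH:8]=[CH:4]\[CH:6]=[CH:7]/[CH:1]=[CH2:9]>>CC(=O)[C@H:8]1[CH2:9][CH:1]=[CH:7][CH:6]=[CH:4]1`

`F/[CH:8]=[CH:4]\[CH:6]=[CH:7]/[CH:1]=[CH2:9]>>F[C@@H:8]1[CH2:9][CH:1]=[CH:7][CH:6]=[CH:4]1`

Taken from left to right as drawn, the one reaction is a 6 pi electrocyclic ring closure and so is the other.

One swap separates the two: the acetyl member has an acetyl group on C8, the fluoro member a fluorine atom there. The rest I tell once for both. Left-hand side: an open chain of six carbons with three double bonds. Right-hand side: a six-membered carbon ring with two double bonds. Along the chain the labels run C9, C1, C7, C6, C4, C8, and the two ends join: C9-C8 forms, and that new bond closes the ring. C9-C1, C7-C6 and C4-C8 each drops to a single bond. C1-C7 and C6-C4 each rises to a double bond. Note to self: the changed group is on C8 on both sides, right on an atom whose bonds change: at the chain end on the left-hand side, on the ring carbon holding the new bond on the right-hand side.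

What is compared throughout is the electronic reaction energy at B3LYP-D3(BJ)/def2-SVP; the same structures, those optimised in the gas phase, are used in both media; a difference of 1.0 kcal/mol or less is too close to call; above that, the lower reaction energy is the more negative or less positive one; a reaction energy is, for both members, the difference between the reactant and the product, each at its lowest located minimum, left-hand side subtracted from right-hand side.

In the gas phase the reaction energy of the acetyl member is -13.1 kcal/mol and that of the fluoro member -16.2 kcal/mol; the two differ by 3.1 kcal/mol, with the fluoro member the lower.

In a conductor-like polarizable continuum model of toluene, -12.8 kcal/mol is computed as the reaction energy of the acetyl member, -16.4 kcal/mol as that of the fluoro member; the difference comes to 3.6 kcal/mol, and the lower value belongs to the fluoro member.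

On paper, the fluoro member's reaction forwards and the acetyl member's backwards add up to an exchange, whose energy is the fluoro member's reaction energy less the acetyl member's.

The acetyl member's reaction energy shifts by +0.3 kcal/mol between the gas phase and the conductor-like model of toluene; the fluoro member's shifts by -0.2 kcal/mol: the difference goes from -3.1 kcal/mol to -3.6 kcal/mol, a change of 0.5 kcal/mol.

The count for this class covers 108 pairs built from 88 reactions: the median shift of a reaction energy is 0.2 kcal/mol in size, the median change of a difference 0.1 kcal/mol; eight in ten differences change by 0.3 kcal/mol or less; of 81 pairs with a lower member in the gas phase, that member is still the lower in the conductor-like model of toluene in 77, the other one in none, and the call is too close in 4; that count includes this pair.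

If a further pair from the class is to be judged, take the difference as it stands in the gas phase and use that value in the conductor-like model of toluene: eight pairs out of ten stay within 0.3 kcal/mol; of the 81 ranked pairs the ranking survives in 77; one reaction energy alone shifts by 0.2 kcal/mol in the median, at least double the 0.1 kcal/mol of a difference; whether the continuum model is right in itself, these counts do not say.

This pair: a change of 0.5 kcal/mol in the difference, outside the 0.3 kcal/mol that covers eight pairs in ten; the fluoro member stays the lower member, in the gas phase and in the conductor-like model of toluene.

How often such an estimate holds was counted on some computed cases of the class; for further cases it may hold less often.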